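`c1c(C2CC2)[cH:1][cH:8][cH:6][c:7]1[O:10][CH2:3][CH:5]=[CH2:9]`

I start with the bonds. C6-C9 forms. O10-C3 breaks. That is one new carbon-carbon bond and one lost carbon-oxygen bond, and I hold on to those two labels for the whole walk.

The reactant is `c1c(C2CC2)[cH:1][cH:8][cH:6][c:7]1[O:10][CH2:3][CH:5]=[CH2:9]`. I read it slowly. An allyl chain hangs on the ring oxygen: O10 is bonded to C3, then comes C5, then the terminal methylene C9. O10 itself sits on ring carbon C7. Next to C7 in the ring stands C6, which carries a hydrogen. A cyclopropyl group sits elsewhere on the ring and is bonded to none of the labelled atoms that I have just walked through.

The product is `C1=C(C2CC2)[CH:1]=[CH:8][C@H:6]([CH2:9][CH:5]=[CH2:3])[C:7]1=[O:10]`. Now C6 carries the chain, joined through C9. The free end of the chain is C3. C7-O10 rises to a double bond. C3-C5 rises to a double bond. C5-C9 drops to a single bond. C6 has four single bonds in the drawing and is a stereocentre.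

I count the atoms that pass the change around: C6, C7, O10, C3, C5, C9. Six atoms form a ring at the transition state, and its shape in the calculation is a chair. The atoms C8 and C1 lie outside that ring.

My questions are these. Where on the path does the transition state lie? How high is it? Do C6-C9 and O10-C3 change at once, or one and then the other?

I need conventions. On bonding, charges are IAO charges and bond orders are Wiberg bond orders in the IAO basis. On energies, what follows is electronic energy at B3LYP-D3(BJ)/def2-SVP in the gas phase wherever nothing else is named, with each barrier counted from the minimum at the reactant end of the path.

Now I walk from the reactant end. I go to the top and look at the two bonds that matter, the one opening at oxygen and the one closing at the ring. 53% into the stretch of the path in which the bonds change, the electronic energy at B3LYP-D3(BJ)/def2-SVP in the gas phase stands at 33.5 kcal/mol above the minimum at the reactant end of the path; C6-C9 is 2.20 Å long (bond order 0.37), O10-C3 is 2.10 Å long (0.30). For the location of the saddle point, the transition state lies at 53% of the stretch of the path in which the bonds change.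

How high is that top? The optimised path has a barrier in electronic energy above the minimum at the reactant end of the path at B3LYP-D3(BJ)/def2-SVP in the gas phase that comes to 33.5 kcal/mol. A single-point energy on the same geometry yields a barrier in electronic energy above the minimum at the reactant end of the path at ωB97M-V/def2-TZVP//B3LYP-D3(BJ)/def2-SVP in the gas phase that comes to 39.2 kcal/mol.

Next I move on toward the product end. What I want to see there is the distance between O10 and C3, and the length of the new link from C9 to the ring carbon C6. 96% into the stretch of the path in which the bonds change, the electronic energy at B3LYP-D3(BJ)/def2-SVP in the gas phase stands at 18.5 kcal/mol above the minimum at the reactant end of the path; C6-C9 is 1.66 Å long (bond order 0.86), O10-C3 is 2.47 Å long (0.04).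

One question is still open, the sequence of the two bonds. As for that, along the path O10-C3 changes before C6-C9.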